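Start with what you can read off the drawing, the groups on and next to the reacting atoms: `O=C(NC[C:6](O)=[CH2:3])[CH:9]=O>>O=C1NC[C:6](O)([CH3:3])[C:9]1=O`. In this step, as in every member of its class, a carbon-carbon bond forms, a carbon-hydrogen bond forms, a carbon-hydrogen bond breaks and a carbon-carbon double bond becomes a single bond; the members are steps that start from one molecule, all from a public data set and recomputed here. For the class it counts which bonds change and which of them share an atom, nothing else in the molecule; no member has more than 9 non-hydrogen atoms. What is the reactant? It is one open chain with an enol at one end and an aldehyde at the other, joined through a methylene group, an amide nitrogen and the amide carbonyl. Which atoms react? At the enol end, C6 carries the hydroxyl group, the methylene group of the chain and a double bond to the terminal methylene carbon C3. At the aldehyde end, C9 carries its carbonyl oxygen and the hydrogen H9, and it is bonded directly to the amide carbonyl carbon. What has to change? C9-H9 breaks, C3-H9 forms, C6-C9 forms, and C6-C3 drops to a single bond. At the saddle point, C3, C6, C9 and H9 make up a ring of four atoms. And the product? New in it is a five-membered ring closed by C6-C9. C6 now bears the hydroxyl group and a methyl group, which is C3 with H9 added, and C9 is a ketone carbon beside the amide carbonyl. Measured from the minimum at the reactant end of the path, the two barriers share one level, B3LYP-D3(BJ)/def2-SVP in the gas phase, which also gave geometries and harmonic frequencies; in this class one molecule passes through the saddle point. At absolute zero the vibrations still hold energy, the zero-point energy; its change up to the saddle point corrects the electronic barrier. This step's barrier is 53.3 kcal/mol in electronic energy and 50.8 kcal/mol with zero-point energy: a correction of -2.5 kcal/mol. Four in five of 53 counted steps of the class show a correction from -4.1 kcal/mol to -2.7 kcal/mol, median -3.5 kcal/mol; this step's correction lies over that range. With 3.5 kcal/mol taken off, the electronic barrier met the barrier with zero-point energy within 0.8 kcal/mol in at least four of five counted steps; the same serves for a further step of the class. Checked on this step itself: 49.8 kcal/mol from the rule, 50.8 kcal/mol from the calculation, a distance of 1.0 kcal/mol, outside the margin.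

How often such an estimate holds was counted on some computed cases of the class; for further cases it may hold less often.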